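`CO[C:7](=[O:8])[N-:1][N+:9]#[C:5]c1ccccc1`

A phenyl ring sits on C5 and a methoxy group sits on C7, the carbonyl carbon, in the reaction as drawn: `CO[C:7](=[O:8])[N-:1][N+:9]#[C:5]c1ccccc1>>CO[c:7]1[o:8][c:5](-c2ccccc2)[n:9][n:1]1`. As drawn, from left to right, this step is a ring closure of an N-acyl nitrile imine to a 1,3,4-oxadiazole. The ring closes through the carbonyl oxygen of the alkoxycarbonyl group on nitrogen, not through that group's alkoxy oxygen. On the left stands an open chain with two formal charges. C7 carries O8 as its carbonyl oxygen and is bonded to N1, which bears the negative charge. N1 is bonded to N9, which bears the positive charge, and N9 is joined by a triple bond to C5. On the right stands a molecule with no formal charges and a second ring. That ring has five atoms: two carbons, two nitrogens and one oxygen. The new bond is C5-O8, and it closes the ring. No pair of bonded atoms comes apart. C7-O8 drops to a single bond. N1-C7 rises to a double bond. C5-N9, drawn triple on the left, is drawn double on the right. In the ring, C5 has O8 and N9 as neighbours, and the phenyl ring is its partner outside the ring. C7 has O8 and N1 as neighbours, and the methoxy group is its partner outside the ring. Electronic energies in the gas phase are used throughout; one set of geometries, optimised at B3LYP-D3(BJ)/def2-SVP, serves both levels; each reaction energy is taken between the reactant and the product, each at its lowest located minimum. For this step the calculation gives a reaction energy of -22.0 kcal/mol at B3LYP-D3(BJ)/def2-SVP and of -20.6 kcal/mol at B3LYP-D3(BJ)/def2-TZVP; the shift is +1.4 kcal/mol. For this class (134 counted steps), the shift has a median of +0.9 kcal/mol, eight of ten from +0.1 kcal/mol to +1.4 kcal/mol; this step is among those counted and lies at the upper end of that span. Given a further step of the class, its reaction energy at B3LYP-D3(BJ)/def2-SVP plus 0.9 kcal/mol stands for the one at B3LYP-D3(BJ)/def2-TZVP, usually to within 0.8 kcal/mol (how far the span above reaches from its median); it is the shift's spread that the margin measures: how near either level comes to the true value is another matter. For this step the rule yields -22.0 kcal/mol plus 0.9 kcal/mol, that is -21.1 kcal/mol, where B3LYP-D3(BJ)/def2-TZVP gives -20.6 kcal/mol, a gap of 0.5 kcal/mol, inside the margin.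

How often such an estimate holds was counted on some computed cases of the class; for further cases it may hold less often.

This step's reaction energy is better taken from ωB97M-V/def2-TZVP, which on the same geometries gives -30.6 kcal/mol.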